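Which bonds have to be made and broken in `CC/[C:9](C(=[OH+])[CH:1]=[CH2:3])=[CH:8]\Cl>>CC[C:9]1=C(O)[CH+:1][CH2:3][C@H:8]1Cl`? The three to watch are C3-C8, C3-C1 and C9-C8. As drawn, from left to right, this step is a Nazarov cyclisation.

Read the reactant with me. What is it? It is an open-chain cation. Its one positive charge is drawn on oxygen, and that oxygen bears a hydrogen and is doubly bonded to an unlabelled carbon, which we can call the oxygen-bearing carbon. On either side of this carbon stands a carbon-carbon double bond. On one side you have C3-C1: C1 carries one hydrogen and is joined to the oxygen-bearing carbon, and C3 is a methylene end. On the other side you have C9-C8: C9 is joined to the oxygen-bearing carbon and carries an ethyl group, and C8 carries one hydrogen and a chlorine atom.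

Where are the reacting ends? They are C3 and C8, the two outer carbons of this chain. What has to happen to them? C3-C8 forms, and this is the one new bond of the step. C3-C1 drops to a single bond, and C9-C8 drops to a single bond. Nothing breaks.

What is new in the product? You now have a five-membered ring, made up of C1, C3, C8, C9 and the oxygen-bearing carbon. C8 has become a stereocentre that bears its hydrogen and its chlorine atom. The positive charge is drawn on C1, the oxygen is a hydroxyl group, and a new double bond joins the oxygen-bearing carbon to C9.

Geometries from B3LYP-D3(BJ)/def2-SVP; on them electronic energies in the gas phase, barriers from the reactant at its lowest located minimum. This step's barrier reads 17.9 kcal/mol at M06-2X/def2-TZVP and 17.0 kcal/mol at ωB97M-V/def2-TZVP, a move by -0.9 kcal/mol. In its class, 130 steps computed alike, the same change comes to -0.7 kcal/mol in the median and to between -1.4 kcal/mol and -0.2 kcal/mol in eight of ten: this step lies inside that span. A next step of this class computed alike: its barrier at M06-2X/def2-TZVP plus the class's median, give or take 0.7 kcal/mol, is what to expect at ωB97M-V/def2-TZVP: it held in eight of ten or more of these steps. On this step itself 17.9 kcal/mol with the median added gives 17.2 kcal/mol, 0.2 kcal/mol from the 17.0 kcal/mol at ωB97M-V/def2-TZVP: within that allowance; without the median added the miss is 0.9 kcal/mol; this step is itself among the 130 steps counted.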